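The forecaster could see the two structures and the bonds that change, and could see no number from the calculation: no energy, no distance, no charge. The step as drawn is `COC(=O)[C:7](C)=[N+:5]=[N-:6].COC(=O)C[C:8]#[CH:9]>>COC(=O)C[C:8]1=[CH:9][N:6]=[N:5][C@:7]1(C)C(=O)OC`. The step drawn here, read from left to right, is a 1,3-dipolar cycloaddition of a diazo compound to an alkyne. On the drawing, partner A is `COC(=O)[C:7](C)=[N+:5]=[N-:6]`, which bears N5, N6 and C7, and partner B is `[CH:9]#[C:8]CC(=O)OC`, which bears C8 and C9. C7 carries a methyl group and an ester group, and the diazo unit runs from C7 through N5 to N6. In partner B, C9 is the terminal alkyne carbon with its hydrogen, and C8 is the inner alkyne carbon, joined to a methylene group that leads on to a second ester group. C7-C8 forms and N6-C9 forms. C7-N5 drops to a single bond, and the triple bond between C8 and C9 becomes the double bond of the product. The drawn product holds a five-membered ring, and its quaternary carbon C7 bears the methyl group and the ester group.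

The forecaster reasoned that the ester group on C7 would drain nucleophilicity from that carbon. The forecaster judged the alkyne essentially unactivated because a methylene group stood between it and its ester group. The forecaster assumed that neither partner was strongly polarised and that the orbital interaction would be weak in either direction. The forecaster concluded that the barrier should stand above that of activated dipolarophiles. For the lengths, the forecaster reasoned that the two alkyne carbons were nearly equivalent. The forecaster expected moderate asynchronicity. The forecaster expected C7-C8 to be further advanced than N6-C9 because that bond involved the more nucleophilic end of the dipole. The distance for C7-C8 should then have been the shorter of the two. The forecaster inferred a central transition state from the high barrier and the fairly exergonic ring closure that it expected.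

Now the calculation. Unless something else is named, an energy here is a free energy (harmonic, 1 atm) at ωB97M-V/def2-TZVP on geometries from B3LYP-D3(BJ)/def2-SVP in the gas phase and a barrier is counted from the complex of the two partners. How high is the climb? On the geometries optimised at B3LYP-D3(BJ)/def2-SVP, the saddle point's and those of the minima on both sides, the barrier in free energy (harmonic, 1 atm) above the complex of the two partners in the gas phase comes to 24.2 kcal/mol at B3LYP-D3(BJ)/def2-SVP, 25.8 kcal/mol at B3LYP-D3(BJ)/def2-TZVP, 27.1 kcal/mol at M06-2X/6-311+G(d,p), 23.2 kcal/mol at PBE0-D3(BJ)/def2-SVP and 26.6 kcal/mol at ωB97M-V/def2-TZVP. The blind forecast of 27.0 kcal/mol for the barrier in free energy (harmonic, 1 atm) above the complex of the two partners at ωB97M-V/def2-TZVP//B3LYP-D3(BJ)/def2-SVP in the gas phase turned out 0.4 kcal/mol too high, which counts as a hit. Past the saddle point the path runs on to the ring, with a reaction energy of -35.9 kcal/mol at ωB97M-V/def2-TZVP//B3LYP-D3(BJ)/def2-SVP in the gas phase, in free energy (harmonic, 1 atm), between the minima at the two ends of the path. The saddle point itself has a single imaginary frequency of 482i cm-1, and along the path the bonds change in one stage.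

How far apart are the reacting ends? The optimised structure has C7-C8 at 2.30 Å at the transition state. The forecast of 2.25 Å for C7-C8 turned out 0.05 Å too short, which counts as a hit. At the nitrogen end the structure has N6-C9 at 2.17 Å. The forecast of 2.55 Å for N6-C9 turned out 0.38 Å too long. The guess that C7-C8 would be the shorter of the two does not hold. The motion over the saddle point is shared out like this: C7-C8 makes up 55% of the stretching of the two forming bonds in the imaginary mode, and N6-C9 makes up 45% of the stretching of the two forming bonds in the imaginary mode. In the finished ring the new bonds stand at C7-C8 at 1.51 Å at the product end of the path and N6-C9 at 1.42 Å.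

Next come the frontier orbitals of the two partners. Partner A has the HOMO of partner A at -6.4 eV at B3LYP-D3(BJ)/def2-SVP and the LUMO of partner A at -1.8 eV at B3LYP-D3(BJ)/def2-SVP. Partner B has the HOMO of partner B at -7.5 eV at B3LYP-D3(BJ)/def2-SVP and the LUMO of partner B at 0.1 eV at B3LYP-D3(BJ)/def2-SVP. Set across from each other, the gap from the HOMO of partner A to the LUMO of partner B at B3LYP-D3(BJ)/def2-SVP, 6.4 eV, is larger than the gap from the HOMO of partner B to the LUMO of partner A at B3LYP-D3(BJ)/def2-SVP, 5.7 eV.

Charges and bond orders need a scale: bond orders are Wiberg bond orders in the IAO basis and charges are IAO charges, at B3LYP-D3(BJ)/def2-SVP. Some charge passes between the partners on the way up. Partner A has given up 0.06 e of charge at the transition state, and partner B has taken up 0.06 e of charge at the transition state. Atom by atom, C7 goes from a charge of -0.12 e on C7 at the reactant end of the path to a charge of -0.02 e on C7 at the transition state. N6 goes from a charge of -0.09 e on N6 at the reactant end of the path to a charge of -0.06 e on N6 at the transition state. C8 goes from a charge of -0.02 e on C8 at the reactant end of the path to a charge of -0.05 e on C8 at the transition state. C9 goes from a charge of -0.22 e on C9 at the reactant end of the path to a charge of -0.22 e on C9 at the transition state.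

How far have the bonds come? The new bonds stand at a bond order of 0.29 for C7-C8 and a bond order of 0.32 for N6-C9. The old multiple bonds hold a bond order of 1.23 for C7-N5, a bond order of 2.52 for C8-C9 and a bond order of 2.28 for N5-N6. The two forming bonds have made 29% of their change in bond order on average, and N6-C9 and C7-C8 are about equally far along at the transition state. The blind forecast that the transition state would be central does not hold: the transition state is early.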